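Bonds to make and break, by atom label, in this reaction: `C/[N+:5]([CH2-:3])=[CH:1]/C#N.C[C:9]#[C:7]C=O>>C[N:5]1[CH2:3][C:9](C)=[C:7](C=O)[C@@H:1]1C#N`. Two bonds form, C1-C7 and C3-C9, and no bond breaks outright. C7-C9 drops from a triple to a double bond.

Note to self: keep the two partners straight. The left-hand partner, `[CH2-:3]/[N+:5](C)=[CH:1]\C#N`, is an azomethine ylide. Its methylene carbon C3 has a formal negative charge and is bound to N5, which has a formal positive charge and a methyl group. N5 is double-bonded to C1, which carries one hydrogen and the cyano group. The other partner, `C[C:9]#[C:7]C=O`, is a short alkyne: C9 carries a methyl group, C7 carries the formyl group, and the triple bond joins the two.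

Now map the ends. C1 bonds to C7, so the carbon with the cyano group ends up attached to the carbon with the formyl group. C3 bonds to C9, so the methylene carbon ends up attached to the carbon with the methyl group. C1 and C3 both hang on N5, and C7 and C9 are neighbours, so the two new bonds close a ring through N5.

The product, `C[C:9]1=[C:7](C=O)[C@H:1](C#N)[N:5](C)[CH2:3]1`, holds a five-membered ring with one nitrogen and one carbon-carbon double bond. Going round it: N5, C3, C9, C7, C1, and back to N5. The drawing of the product has no formal charges, and N5 has three single bonds, to C3, C1 and its methyl group. C1 now carries four different groups (hydrogen, the cyano group, N5 and C7), and the product is drawn with one configuration there.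

What is left to ask is how high the saddle point between these structures stands.

Energies are electronic, at B3LYP-D3(BJ)/def2-SVP; the barrier is counted from the complex of the two partners; each number in a solvent rests on single points at the gas-phase geometries and is set against the gas phase; 0.5 kcal/mol or less counts as about the same. For this step the calculation gives a barrier of 7.7 kcal/mol in the gas phase. In the conductor-like model acetonitrile lowers the barrier by 3.5 kcal/mol and toluene lowers it by 1.9 kcal/mol. C9 keeps its methyl group in the drawn product. In SMD acetonitrile lowers the barrier by 3.2 kcal/mol and toluene lowers it by 1.4 kcal/mol. For each solvent the two continuum models, the conductor-like one and SMD, give barriers within 0.5 kcal/mol of each other. C7 keeps its formyl group in the drawn product. Charges are IAO charges. The labelled atoms are C1, C3 and N5 of the ylide and C7 and C9 of the alkyne; at them C1-C7 and C3-C9 form, and C7-C9 drops from a triple to a double bond. At the transition state the labelled atoms bear 0.27 e less charge, signs aside, than at the reactant end of the path. Take 100 steps computed alike whose labelled atoms bear over 0.10 e less charge, signs aside, at the transition state: acetonitrile in the conductor-like model lowers the barrier in 31 of them, leaves it about the same in 36 and raises it in 33; this step is among the 31 with the lower barrier; in SMD acetonitrile lowers this step's barrier.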